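I begin with what the forecaster could see. It had the structures, with labels on the reacting atoms, and the list of bonds that change. It had no number of the calculation. I put the step down as drawn: `c1cc(CCC([NH2+:5][C@@](C)([O-:3])SCC)(CO)CO)ccc1-c1ccc(cc1)Oc1ccccc1.[O:1]=[c:7]1cccc[nH:4]1>>c1(Oc2ccc(cc2)-c2ccc(cc2)CCC([NH:5][C@@](C)([OH:3])SCC)(CO)CO)ccccc1.[c:7]1([OH:1])cccc[n:4]1`. The drawing shows a proton relay through 2-pyridone that turns a zwitterionic tetrahedral adduct into the neutral one.

Now I read the drawing myself. On the left, one carbon bears sulfur, a methyl group, O3 and N5. O3 carries a negative charge and N5 a positive one. The second molecule is the pyridone, with H4 on N4 and O1 on C7. On the right, both charges are gone. The former H4 sits on O3 and the former H5 sits on O1. The O3-H4 bond forms. The H5-O1 bond forms. The N5-H5 bond breaks. The N4-H4 bond breaks. I count two bonds formed and two broken.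

Now the forecast, as I retell it. The forecaster pictured the pyridone as a shuttle. The forecaster reasoned that in the gas phase nothing would stabilise the separated charges. It argued that the reactant side should therefore sit high in energy. The forecaster judged O3 to be a very strong base. It expected H4 to move before H5, because O3 would be the main driving force. It expected a clearly stretched N4-H4 bond at the transition state, with H4 approaching O3. The forecaster reasoned that O1 would become basic only as the pyridone lost H4 and gained anionic character. It expected the H5-O1 distance to be long for that reason. It also expected the ammonium nitrogen to be tightly held against O1, keeping that distance short of an ordinary weak contact of this kind. The forecaster pictured the barrier as mainly the cost of compressing the cyclic arrangement and stretching N4-H4.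

Now the calculation. The origin of the structures and energies is the neural network potential OrbMol v2. The zero is the starting minimum, with gas-phase electronic energy; at the start of the path the molecules lie together as a single complex.

I take the energy of the whole step. The calculation yields a -5.0 kcal/mol reaction energy from the first minimum to the last, where the products lie together as one complex. Now the height. The step carries a barrier of 4.4 kcal/mol. The blind guess of 2.0 kcal/mol for the barrier lies 2.4 kcal/mol under the calculated value. The start is one located arrangement of the partners, in one conformer, which need not be the lowest.

Next I look at the saddle point, one bond at a time. I begin at the nitrogen of the pyridone. In the reactant I find N4-H4 of length 1.05 Å at the reactant end of the path. At the transition state I find N4-H4 at 1.34 Å at the transition state. The guess of 1.25 Å for N4-H4 is 0.09 Å shorter than the calculated value.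

Now N5, the nitrogen with the positive charge. The reactant has N5-H5 measuring 1.05 Å at the start of the path. The optimised saddle point has N5-H5 at 1.12 Å at the transition state. N4-H4 at the saddle, 1.34 Å, is longer than N5-H5, 1.12 Å.

Then O3. The transition state shows O3-H4 of length 1.17 Å at the saddle. The product has O3-H4 measuring 0.99 Å in the path's last minimum.

I want bond orders too. GFN2-xTB gave the Wiberg bond orders. The transition state has an N4-H4 bond order of 0.37 at the saddle and an N5-H5 bond order of 0.67. On O3 I read an O3-H4 bond order of 0.50. For the carbon-oxygen bond of the pyridone, the computed structure has an O1-C7 bond order of 1.38.

The bond I have left is H5-O1. Its computed value at the transition state is an H5-O1 bond order of 0.21. In the product I find H5-O1 of length 0.99 Å at the product end of the path. The saddle-point geometry has H5-O1 measuring 1.47 Å at the saddle. The guess of 1.45 Å for H5-O1 is 0.02 Å shorter than the calculated value. The potential aims to copy ωB97M-V/def2-TZVPD. To match DFT on similar steps, the energy of the saddle point was lowered by three tenths of a kcal/mol. Zero-point energy is left out of the electronic energies, while a hydrogen moves in this step. A hydrogen bond that is not drawn joins a hydroxyl hydrogen of the substrate to O3 at all three points.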